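`C[C@@H:7](c1ccco1)/[CH:2]=[CH:9]\[CH:4]=[CH2:8]`

Notes on one hydrogen shift, for later use. The carbon to look at is C7: it carries a methyl group, a furan ring joined through the ring carbon next to the oxygen, the hydrogen H7, and a chain of four carbons, C2, C9, C4 and C8. Those four groups all differ, so C7 is a stereocentre. Along the chain, C2 and C9 share a double bond, a single bond joins C9 to C4, and C4 and C8 share a second double bond, which makes the chain a diene with a methylene end at C8. The double bond between C2 and C9 is drawn cis, with C7 and C4 on the same side of it.

The step, with labels on the reacting atoms: `C[C@@H:7](c1ccco1)/[CH:2]=[CH:9]\[CH:4]=[CH2:8]>>C/[C:7](c1ccco1)=[CH:2]/[CH:9]=[CH:4]\[CH3:8]`.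

Reading across the arrow, H7 has left C7 and sits on C8, at the other end of a stretch of five carbons, so the methylene end has become a methyl group. H7-C7 breaks and H7-C8 forms in the same step. The double bonds move one position along the chain: C7-C2 rises to a double bond, C9-C4 rises to a double bond, C2-C9 drops to a single bond, and C4-C8 drops to a single bond. C7 now has three neighbours and a double bond, so the stereocentre is gone. On the product side, C2 and C8 are drawn cis across C9-C4. The methyl group on C7 and the furan ring come through as drawn, but their surroundings change: in the reactant C7, with its four single bonds, stands between ring and diene, and in the product the ring is conjugated with both double bonds of the chain.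

How high is the barrier for carrying H7 from C7 to C8?

Energies are electronic, at B3LYP-D3(BJ)/def2-SVP; the barrier is counted from the minimum at the reactant end of the path; each number in a solvent rests on single points at the gas-phase geometries and is set against the gas phase; 0.5 kcal/mol or less counts as about the same. For this hydrogen shift the calculation gives a barrier of 30.0 kcal/mol in the gas phase. With the conductor-like model, acetonitrile raises the barrier by 0.2 kcal/mol; toluene raises it by 0.1 kcal/mol: both count as about the same as in the gas phase. With SMD, acetonitrile raises the barrier by 0.1 kcal/mol; toluene leaves it unchanged to the tenth of a kcal/mol: both count as about the same as in the gas phase. The conductor-like model and SMD lie within 0.5 kcal/mol of each other in the barrier, for each solvent. By charge is meant the IAO charge. The named atoms are the five chain carbons C7, C2, C9, C4 and C8 and the moving hydrogen H7: H7-C7 breaks, H7-C8 forms, C7-C2 and C9-C4 rise to double bonds, and C2-C9 and C4-C8 drop to single bonds. The named atoms bear about as much charge, whatever its sign, at the transition state as at the reactant end of the path. In every 100 steps computed alike whose named atoms bear about as much charge, signs aside, at the transition state, acetonitrile in the conductor-like model lowers the barrier in 51, raises it in 16 and leaves it about the same in 33: this step belongs to the 33 with about the same barrier; in SMD acetonitrile leaves this step's barrier about the same.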